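Study notes, one step: `CC[C:7](C(=[OH+])/[CH:1]=[CH:6]/CC)=[CH2:5]>>CC[C+:7]1C(O)=[CH:1][C@H:6](CC)[CH2:5]1`. Start with the groups on the left side. C7 carries an ethyl group, the methylene end C5 through a double bond, and the carbon of the protonated carbonyl. That carbonyl carbon also holds C1, and C1 is double-bonded to C6. C6 carries a second ethyl group and one hydrogen, and C5 carries two hydrogens. The protonated carbonyl therefore stands between two carbon-carbon double bonds, and the formal positive charge sits on oxygen. The open chain on the left holds no ring.

On the right side the drawn species has a five-membered ring. Its ring atoms, going round, are C7, the carbon now bearing the hydroxyl group, C1, C6 and C5. C1 is double-bonded to the hydroxyl carbon, the formal positive charge sits on C7, and C7 keeps its ethyl group. C6 is drawn as a stereocentre, with its ethyl group still on it. Oxygen keeps its hydrogen on both sides, going from the protonated carbonyl to the hydroxyl group. Both sides hold the same atoms.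

The ring closes by joining C5, the methylene end, to C6, the ethyl-bearing alkene carbon. C5-C6 forms. C5-C7 drops to a single bond. C1-C6 drops to a single bond.

As drawn, from left to right, this step is a Nazarov cyclisation.

For the energies from here on, unless something else is named, an energy here is an electronic energy at B3LYP-D3(BJ)/def2-SVP in the gas phase, and a barrier is counted from the minimum at the reactant end of the path. For the bonds, charges are IAO charges and bond orders are Wiberg bond orders in the IAO basis.

Look at C5-C6, the forming bond: at 25% of the stretch of the path in which the bonds change the electronic energy at B3LYP-D3(BJ)/def2-SVP in the gas phase is 11.0 kcal/mol above the minimum at the reactant end of the path, with C5-C6 at 2.50 Å (bond order 0.15).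

Where does the transition state lie? The transition state lies at 55% of the stretch of the path in which the bonds change. How high does it stand? The calculation gives a barrier in electronic energy above the minimum at the reactant end of the path at B3LYP-D3(BJ)/def2-SVP in the gas phase that comes to 15.1 kcal/mol. Beside it stands a barrier in electronic energy above the minimum at the reactant end of the path at ωB97M-V/def2-TZVP//B3LYP-D3(BJ)/def2-SVP in the gas phase that comes to 15.1 kcal/mol. The path has a single stage.

How far has the bond change come at the transition state? Judged by how far the bond change has come at the transition state, 40% (under 40% early, over 60% late), the transition state is central; the per cent of the stretch says where it lies on the way, which is another measure. And where on the stretch is C5-C6 half changed? C5-C6 is half changed at 60% of the stretch of the path in which the bonds change.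

Now C5-C6 again: at 74% of the stretch of the path in which the bonds change the electronic energy at B3LYP-D3(BJ)/def2-SVP in the gas phase is 9.8 kcal/mol above the minimum at the reactant end of the path, with C5-C6 at 1.85 Å (bond order 0.73). At 74% of that stretch the path is not yet at its end: the energy there lies 17.0 kcal/mol above the minimum at the product end of the path. The step comes with a -7.2 kcal/mol reaction energy in electronic energy between the minima at the two ends of the path at B3LYP-D3(BJ)/def2-SVP in the gas phase.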